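The forecaster could see the two structures, the bonds that change, the level and the medium; it could see no number from the calculation. The reaction in front of it was this one: `[N-:4]=[N+:3]=[O:8].CCC[C:7]#[C:1]C>>CCC[c:7]1[o:8][n:3][n:4][c:1]1C`. The step drawn here, read from left to right, is a 1,3-dipolar cycloaddition of nitrous oxide to an alkyne. Partner A is `[N-:4]=[N+:3]=[O:8]`, which bears N3, N4 and O8, and partner B is `C[C:1]#[C:7]CCC`, which bears C1 and C7.

Start with what the drawing gives anyone who looks at it. Partner A is a chain of three atoms, with N3 in the middle, N4 at one end and O8 at the other. N3 carries a formal positive charge and N4 a formal negative one. In partner B the triple bond joins C1 and C7. C1 bears a methyl group, and C7 bears a propyl chain. Two bonds form, O8-C7 and N4-C1, and they close a five-membered ring of O8, N3, N4, C1 and C7. N3 stays bonded to both O8 and N4, and C1 stays bonded to C7. The methyl group and the propyl chain stay where they were, on the two ring carbons.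

The forecaster reasoned that partner A would be the reluctant one of the pair. A stable, linear molecule of this kind should have to bend a great deal to reach the shape of the ring. The forecaster reasoned that this bending would cost a lot of energy before any bonding paid it back. The alkyne should also have to bend its two alkyl groups out of line. The forecaster concluded that this bending would set the size of the barrier. It reasoned that the terminal nitrogen N4 would carry the larger share of the frontier density and, probably mistakenly, that N4 would be the more nucleophilic end; in nitrous oxide that end, with the larger HOMO coefficient, is usually taken to be the oxygen. It expected N4-C1 to be the shorter of the two new bonds at the transition state, with O8-C7 the longer one. The forecaster reasoned that much of the bending would already be done at the top of the climb. It concluded that the transition state should be central, neither early nor late.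

Now to the calculation, beginning with the shape of the path. Here the path runs in one stage, and the saddle point carries a single imaginary frequency of 462i cm-1.

Two distances tell how close the partners have come at that point. Take the carbon-oxygen contact: the optimised structure has an O8-C7 distance of 2.17 Å at the transition state. The forecast of 2.30 Å for O8-C7 turned out 0.13 Å too long, which counts as a hit. Then the carbon-nitrogen contact, where the same structure has an N4-C1 distance of 2.04 Å. The forecast of 2.05 Å for N4-C1 turned out 0.01 Å too long, which counts as a hit. The finished ring gives the yardstick for both, with an O8-C7 distance of 1.34 Å at the product end of the path and an N4-C1 distance of 1.38 Å. The motion across the top of the climb involves both contacts: O8-C7 makes up 37% of the stretching of the two forming bonds in the imaginary mode, and N4-C1 makes up 63% of the stretching of the two forming bonds in the imaginary mode.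

Distances say where the atoms stand. How much bonding has been done by then? By bond order is meant the Wiberg bond order in the IAO basis, by charge the IAO charge, at B3LYP-D3(BJ)/def2-SVP. The new contacts show O8-C7 with a bond order of 0.26 at the transition state and N4-C1 with a bond order of 0.37. Among the bonds already present in the two partners, the same structure has O8-N3 with a bond order of 1.42, N3-N4 with a bond order of 2.12 and C7-C1 with a bond order of 2.41. Measured against the finished ring, O8-C7 has covered 23% of the way to its product bond order, and N4-C1 has covered 30% of the way to its product bond order. On average the two forming bonds stand at 26% of their change in bond order. The pair of new contacts has a synchronicity of 0.86 at the transition state. On where the saddle point stands along the path, the blind forecast that the transition state would be central does not hold: the transition state is early.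

That leaves the energies. For these, the setting, unless another is named: electronic energy, ωB97M-V/def2-TZVP//B3LYP-D3(BJ)/def2-SVP, the gas phase, with a barrier measured from the separated molecules. The whole step comes with a reaction energy of -46.3 kcal/mol between the separate, relaxed molecules of the two sides, in electronic energy at ωB97M-V/def2-TZVP//B3LYP-D3(BJ)/def2-SVP in the gas phase.

What about the orbitals that have to meet? Two pairings of a filled orbital with an empty one are possible here. The gap from the HOMO of partner A to the LUMO of partner B at B3LYP-D3(BJ)/def2-SVP, 10.5 eV, is larger than the gap from the HOMO of partner B to the LUMO of partner A at B3LYP-D3(BJ)/def2-SVP, 6.2 eV.

Next comes the price of bending, the item a chemist would want to see. The electronic distortion energy of partner A at B3LYP-D3(BJ)/def2-SVP in the gas phase, 30.5 kcal/mol, is larger than that of partner B, 10.5 kcal/mol. Against that bill stands an electronic interaction energy of -17.4 kcal/mol between the two distorted partners at the transition state at B3LYP-D3(BJ)/def2-SVP in the gas phase. The 30.5 kcal/mol of electronic energy to distort partner A, the 10.5 kcal/mol of electronic energy to distort partner B and the electronic interaction energy of -17.4 kcal/mol between them add up to the barrier of 23.6 kcal/mol in electronic energy above the separated molecules at B3LYP-D3(BJ)/def2-SVP in the gas phase.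

One figure remains, the height of the climb in the setting named at the start of the energies. The step has a barrier that comes to 28.8 kcal/mol above the separated molecules, in electronic energy at ωB97M-V/def2-TZVP//B3LYP-D3(BJ)/def2-SVP in the gas phase. The blind forecast of 26.0 kcal/mol for the barrier in electronic energy above the separated molecules at ωB97M-V/def2-TZVP//B3LYP-D3(BJ)/def2-SVP in the gas phase turned out 2.8 kcal/mol too low.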